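Which bonds are made and which are changed when the two molecules below combine, and what stands at the reacting atoms? In `CC[N+:7](=[CH2:5])[O-:3]`, an ethyl group sits on the positively charged nitrogen N7, which also holds the negatively charged oxygen O3 and a double bond to the methylene carbon C5. In `CCN(C)[C:4]#[N:1]`, the nitrile carbon C4 bears an amino nitrogen with one ethyl and one methyl group, and the nitrile nitrogen N1 carries no substituent at the end of its triple bond to C4. The product is `CCN(C)[C:4]1=[N:1][CH2:5][N:7](CC)[O:3]1`, a single molecule with a five-membered ring made up of C4, N1, C5, N7 and O3. The step drawn here, read from left to right, is a 1,3-dipolar cycloaddition of a nitrone to a nitrile.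

Two bonds form. C5-N1 is new and joins the methylene carbon of the nitrone to the nitrile nitrogen. O3-C4 is new and joins the nitrone oxygen to the nitrile carbon. C5-N7 drops to a single bond. N1-C4, a triple bond on the left, stands as a double bond on the right. No pair of atoms bonded on the left is parted on the right. The formal charges on N7 and O3 are absent from the product. C4 has three neighbours on the right: N1, O3 and the amino nitrogen.

Each reaction energy is taken between the separate, relaxed molecules of the two sides; one set of geometries, optimised at B3LYP-D3(BJ)/def2-SVP, serves both levels; the energies are electronic, in the gas phase. This step's reaction energy reads -35.2 kcal/mol at M06-2X/def2-TZVP and -37.1 kcal/mol at ωB97M-V/def2-TZVP: a shift of -1.9 kcal/mol. Within the class, over 67 counted steps, the same change of level shifts the reaction energy by -1.9 kcal/mol in the median, by -2.5 kcal/mol to -1.3 kcal/mol in eight of ten; this step is among those counted and lies inside that span. Given a further step of the class, its reaction energy at M06-2X/def2-TZVP less 1.9 kcal/mol stands for the one at ωB97M-V/def2-TZVP, allowing 0.6 kcal/mol, as far as that span reaches from the median; the margin is on the shift between the two levels alone, not on how accurate either level is. On this step -35.2 kcal/mol less 1.9 kcal/mol gives -37.1 kcal/mol, which is the value computed at ωB97M-V/def2-TZVP to the tenth.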